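The reaction as drawn, `c1ccc([N+:7](=[CH2:5])[O-:2])cc1.NC(=O)[CH:3]=[CH2:6]>>NC(=O)[C@@H:3]1[O:2][N:7](c2ccccc2)[CH2:5][CH2:6]1`, carries a phenyl ring on N7 and a primary amide group on C3. As drawn, from left to right, this step is a 1,3-dipolar cycloaddition of a nitrone to an alkene. In the nitrone `c1ccc([N+:7](=[CH2:5])[O-:2])cc1`, N7 is bonded to three groups: the phenyl ring, O2, and C5, a methylene carbon joined to N7 by a double bond. N7 carries the formal positive charge and O2 the formal negative charge, and O2 has no other substituent. In the alkene `NC(=O)[CH:3]=[CH2:6]`, the double bond joins C3 and C6. C6 is a methylene end with two hydrogens. C3 bears one hydrogen and the carbonyl carbon of the amide group, whose nitrogen has two hydrogens. The amide group and the phenyl ring are drawn unchanged on both sides of the arrow.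

Two bonds form. C5-C6 joins the methylene end of the nitrone to the methylene end of the alkene, and O2-C3 joins the oxygen of the nitrone to the carbon that bears the amide group. C5-N7 drops to a single bond, and C6-C3 drops to a single bond. N7-O2 is drawn single on both sides of the arrow. At the saddle point the reacting atoms form a ring of five atoms, and the shape is exo, with the amide carbonyl group s-cis to the reacting C6-C3 double bond.

New in the product `NC(=O)[C@@H:3]1[O:2][N:7](c2ccccc2)[CH2:5][CH2:6]1` is a saturated five-membered ring of C3, O2, N7, C5 and C6, and the formal charges are gone. N7 now bears the phenyl ring, O2 and C5. C5 and C6 are adjacent methylene carbons. C3 bears the amide group, one hydrogen, O2 and C6, and it is a stereocentre with one configuration drawn.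

The geometries come from B3LYP-D3(BJ)/def2-SVP; the barriers, electronic energies in the gas phase, count from the complex of the two partners. At B3LYP-D3(BJ)/def2-SVP the saddle point lies 2.6 kcal/mol below the separated molecules and above the complex to which they first bind, 10.3 kcal/mol below them: the barriers here count from that complex. The depth of the complex is no sharp number here: in a double-zeta basis close partners borrow each other's basis functions, and that lowers both the complex and the transition state by a few kcal/mol against the separated molecules. At B3LYP-D3(BJ)/def2-SVP this step's barrier is 7.7 kcal/mol, at B3LYP-D3(BJ)/def2-TZVP 9.6 kcal/mol: a move by +1.9 kcal/mol. Of its class 386 steps are computed alike: for them that move has a median of +2.5 kcal/mol, and eight of ten lie between +1.7 kcal/mol and +3.1 kcal/mol: this step lies inside that span. In eight of ten or more of these steps the class's median, added to the barrier at B3LYP-D3(BJ)/def2-SVP, gave the barrier at B3LYP-D3(BJ)/def2-TZVP to within 0.8 kcal/mol: on a next step of the class computed alike allow for that much. For this step too the sum came within the allowance: 10.2 kcal/mol, 0.6 kcal/mol from its barrier at B3LYP-D3(BJ)/def2-TZVP; without the median added the miss is 1.9 kcal/mol; this step is itself among the 386 steps counted.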